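Four paths, and I start with what they share. All four begin from the same two molecules, the diene `Br[c:8]1[cH:2][cH:7]o[cH:4]1` and the alkene `CNC(=O)[CH:3]=[CH2:1]`. I read the diene now. Its ring holds one oxygen and four carbons. C4 and C7 are the two carbons bonded to that oxygen. Bromine is on C8, and C8 is bonded to C4. C2 lies between C8 and C7. Now the alkene. C3 carries the amide group and C1 is the methylene end.

Every path makes two new carbon-carbon bonds and breaks none. On every path C3-C1 drops to a single bond, C7-C2 drops to a single bond and C8-C4 drops to a single bond. C2-C8 rises to a double bond. Every product has a new six-membered carbon ring, with the oxygen as a bridge between C4 and C7. Every transition state has the reacting atoms in a ring of six atoms, and in every one the amide carbonyl group is s-cis to the reacting double bond C3-C1.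

Where do the paths part? At the pairing of the ends. The diene offers C4 and C7, the alkene offers C1 and C3, and two pairings exist. In the para pairing, C7-C3 forms and C4-C1 forms. In the meta pairing, C7-C1 forms and C4-C3 forms. Each pairing then goes two ways by name, endo and exo, with the same new bonds. The endo para path ends in `CNC(=O)[C@@H]1C[C@H]2O[C@@H]1C=C2Br`. The exo meta path ends in `CNC(=O)[C@H]1C[C@@H]2C=C(Br)[C@H]1O2`. The exo para path ends in `CNC(=O)[C@@H]1C[C@@H]2O[C@H]1C=C2Br`. The endo meta path ends in `CNC(=O)[C@H]1C[C@H]2C=C(Br)[C@@H]1O2`.

Three things are open. How long are the two new bonds at each transition state? What barrier does each path have? Does anything else go along with those barriers?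

One convention comes in here. Charges are IAO charges and bond orders are Wiberg bond orders in the IAO basis, at B3LYP-D3(BJ)/def2-SVP.

I start with the endo para path. The optimised geometry settles its two bonds: C4-C1 at the transition state of the endo para path, 1.96 Å, is shorter than C7-C3, 2.34 Å. Now the exo meta path, with the other pairing. In the calculation, C7-C1 at the transition state of the exo meta path, 2.03 Å, is shorter than C4-C3, 2.22 Å. The exo para path returns to the para pairing. Here C4-C1 at the transition state of the exo para path, 1.97 Å, is shorter than C7-C3, 2.33 Å. The endo meta path remains. In the computed structure, C4-C3 at the transition state of the endo meta path, 2.32 Å, is longer than C7-C1, 1.97 Å. Where does each transition state stand between the two sides? The transition state is central in all four paths.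

I can turn to energy now. Energies are given in electronic energy at ωB97M-V/def2-TZVP//B3LYP-D3(BJ)/def2-SVP in the gas phase, unless something else is named, and a barrier is counted from the separated molecules. What barrier does each path have? As computed, in rising order of the barrier in electronic energy above the separated molecules at ωB97M-V/def2-TZVP//B3LYP-D3(BJ)/def2-SVP in the gas phase: the endo para path, 17.1 kcal/mol, and the endo meta path, 17.4 kcal/mol, about the same; the exo para path, 18.5 kcal/mol, and the exo meta path, 18.6 kcal/mol, about the same.

I take the two endo paths as a pair. The barrier in electronic energy above the separated molecules at ωB97M-V/def2-TZVP//B3LYP-D3(BJ)/def2-SVP in the gas phase of the endo para path and that of the endo meta path lie 0.3 kcal/mol apart, which counts as about the same. Is there a winner between those two? The endo para path and the endo meta path lie too close to name a winner.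

How do the exo paths stand beside the endo para path? In the calculation, the barrier in electronic energy above the separated molecules at ωB97M-V/def2-TZVP//B3LYP-D3(BJ)/def2-SVP in the gas phase of the exo para path lies 1.4 kcal/mol above that of the endo para path. For the exo meta path, the barrier in electronic energy above the separated molecules at ωB97M-V/def2-TZVP//B3LYP-D3(BJ)/def2-SVP in the gas phase of the exo meta path lies 1.5 kcal/mol above that of the endo para path. Across the four paths, I have a range of 1.5 kcal/mol between the lowest and the highest value of the barrier in electronic energy above the separated molecules at ωB97M-V/def2-TZVP//B3LYP-D3(BJ)/def2-SVP in the gas phase in the series.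

I go back to the transition states. Which new bond has come further in the exo para geometry? At the transition state of the exo para path, C7-C3 is less advanced than C4-C1.

What charges do the alkene carbons carry? The endo para structure has C3 with a charge of -0.23 e at the transition state of the endo para path and C1 with a charge of -0.26 e. The exo para structure has C3 with a charge of -0.23 e at the transition state of the exo para path and C1 with a charge of -0.26 e. The endo meta structure has C3 with a charge of -0.22 e at the transition state of the endo meta path and C1 with a charge of -0.26 e. The exo meta structure has C3 with a charge of -0.21 e at the transition state of the exo meta path and C1 with a charge of -0.27 e.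

Now the products. As computed, in rising order of the reaction energy in electronic energy between the separate, relaxed molecules of the two sides at ωB97M-V/def2-TZVP//B3LYP-D3(BJ)/def2-SVP in the gas phase: the exo para path, -18.8 kcal/mol, and the exo meta path, -18.5 kcal/mol, about the same; the endo meta path, -17.2 kcal/mol, and the endo para path, -17.2 kcal/mol, about the same. Does the reaction energy go along with the barrier here?

Among the four paths, in every pair that differs in both, the lower barrier in electronic energy above the separated molecules at ωB97M-V/def2-TZVP//B3LYP-D3(BJ)/def2-SVP in the gas phase goes with the higher reaction energy between the separate, relaxed molecules of the two sides.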